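The bonds to make in `CC(=O)[CH:8]=[N+:7]=[N-:3].C[C:9]#[C:6]c1ccco1>>CC(=O)[C@H:8]1[N:7]=[N:3][C:9](C)=[C:6]1c1ccco1` are C8-C6 and N3-C9. No bond has to break outright. C8-N7 drops to a single bond, and C6-C9 drops to a double bond. Reading the drawing, C8 carries the acetyl group and one hydrogen, C6 carries the furan ring, and C9 carries a methyl group. N7 bears the formal plus charge and N3 the formal minus charge. The product is neutral, with a five-membered ring made of C8, N7, N3, C9 and C6, and the furan ring and the acetyl group stay as they were. As drawn, from left to right, this step is a 1,3-dipolar cycloaddition of a diazo compound to an alkyne.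

The saddle point and the minima on both sides were optimised at B3LYP-D3(BJ)/def2-SVP in gas phase. Every other level here is a single point on those structures. At the saddle point the reacting atoms form a ring of five atoms, and the carbonyl group on C8 is s-trans. A chemist deciding how to read a barrier has three things to ask. How high is it? What does each other level do to that number? And what is the reaction energy at each level?

For the energies that come next, unless something else is named, barriers are counted from the separated molecules and given in electronic energy, in the gas phase, at B3LYP-D3(BJ)/def2-SVP. On the dispersion term alone, at B3LYP-D3(BJ)/def2-SVP, in electronic energy, the D3(BJ) dispersion term lowers the barrier, counted from the separated molecules, by 8.9 kcal/mol. Keep the dispersion term and swap the basis set, and with B3LYP-D3(BJ)/def2-SVP as the reference, B3LYP-D3(BJ)/6-31G(d)//B3LYP-D3(BJ)/def2-SVP gives a barrier, counted from the separated molecules, that is 1.3 kcal/mol lower, in electronic energy in the gas phase. Leave the dispersion term out on that same basis set, and with B3LYP-D3(BJ)/def2-SVP as the reference, B3LYP/6-31G(d)//B3LYP-D3(BJ)/def2-SVP gives a barrier, counted from the separated molecules, that is 7.7 kcal/mol higher, in electronic energy in the gas phase. Change to another functional on that basis set, and with B3LYP-D3(BJ)/def2-SVP as the reference, M06-2X/6-31G(d)//B3LYP-D3(BJ)/def2-SVP gives a barrier, counted from the separated molecules, that is 2.0 kcal/mol higher, in electronic energy in the gas phase. Then change functional and basis set both, and with B3LYP-D3(BJ)/def2-SVP as the reference, ωB97X-D/def2-TZVP//B3LYP-D3(BJ)/def2-SVP gives a barrier, counted from the separated molecules, that is 7.2 kcal/mol higher, in electronic energy in the gas phase.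

Now the barriers themselves, level by level in the same order. The calculation starts from a 15.2 kcal/mol barrier in electronic energy above the separated molecules at B3LYP-D3(BJ)/def2-SVP in the gas phase. Next in line stands a 24.1 kcal/mol barrier in electronic energy above the separated molecules at B3LYP/def2-SVP//B3LYP-D3(BJ)/def2-SVP in the gas phase. Then comes a 13.9 kcal/mol barrier in electronic energy above the separated molecules at B3LYP-D3(BJ)/6-31G(d)//B3LYP-D3(BJ)/def2-SVP in the gas phase. After that the list has a 22.9 kcal/mol barrier in electronic energy above the separated molecules at B3LYP/6-31G(d)//B3LYP-D3(BJ)/def2-SVP in the gas phase. The fifth entry is a 17.2 kcal/mol barrier in electronic energy above the separated molecules at M06-2X/6-31G(d)//B3LYP-D3(BJ)/def2-SVP in the gas phase. The sixth level gives a 22.4 kcal/mol barrier in electronic energy above the separated molecules at ωB97X-D/def2-TZVP//B3LYP-D3(BJ)/def2-SVP in the gas phase.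

What about the product side of the step? In the same order of levels, the list opens with a -50.1 kcal/mol reaction energy in electronic energy between the separate, relaxed molecules of the two sides at B3LYP-D3(BJ)/def2-SVP in the gas phase. Beside it stands a -41.2 kcal/mol reaction energy in electronic energy between the separate, relaxed molecules of the two sides at B3LYP/def2-SVP//B3LYP-D3(BJ)/def2-SVP in the gas phase. The next two entries are a -53.2 kcal/mol reaction energy in electronic energy between the separate, relaxed molecules of the two sides at B3LYP-D3(BJ)/6-31G(d)//B3LYP-D3(BJ)/def2-SVP in the gas phase and a -44.3 kcal/mol reaction energy in electronic energy between the separate, relaxed molecules of the two sides at B3LYP/6-31G(d)//B3LYP-D3(BJ)/def2-SVP in the gas phase. The list closes with a -54.6 kcal/mol reaction energy in electronic energy between the separate, relaxed molecules of the two sides at M06-2X/6-31G(d)//B3LYP-D3(BJ)/def2-SVP in the gas phase and a -49.3 kcal/mol reaction energy in electronic energy between the separate, relaxed molecules of the two sides at ωB97X-D/def2-TZVP//B3LYP-D3(BJ)/def2-SVP in the gas phase.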